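`Brc1ccc(/[N:7]=[CH:3]/[O:1][c:5]2ccccc2)cc1`

Three groups sit on the reacting atoms as drawn: an unsubstituted phenyl ring on O1, a para-bromophenyl ring on N7, and one hydrogen on C3, in the reaction `Brc1ccc(/[N:7]=[CH:3]/[O:1][c:5]2ccccc2)cc1>>Brc1ccc([N:7]([CH:3]=[O:1])[c:5]2ccccc2)cc1`. The step drawn here, read from left to right, is a Chapman rearrangement.

The left-hand structure is an aryl formimidate. C3 is its central carbon, bound to O1 by a single bond and to N7 by a double bond, and it bears one hydrogen and no carbon substituent. O1 links C3 to C5, and C5 is a ring carbon of the phenyl group, so that ring is attached to the rest of the molecule through this oxygen alone. The two ring carbons next to C5 carry hydrogen, and the ring has no other substituent. N7 has two neighbours in this structure: C3, through the double bond, and a ring carbon of the bromophenyl group. The bromine stands para to N7 on that ring, on a carbon joined to none of the reacting atoms, and the ring keeps its bond to N7 on both sides of the arrow.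

The right-hand structure is a formamide. N7 bears three groups there, namely C3, the bromophenyl ring and the phenyl ring, and C3 carries O1 as a carbonyl oxygen and keeps its hydrogen. Both structures are free of formal charge, and they are isomers, holding the same atoms in a different connection.

Between these two structures, four bonds change. C5-N7 forms, a new bond from the phenyl ring to nitrogen. C5-O1 breaks. O1-C3 rises to a double bond, and C3-N7 drops to a single bond. All four changes belong to the same step. The phenyl ring moves from O1 to N7, and the chain of O1, C3 and N7 stays connected in that order on both sides of the arrow.

How far a bond has come means the share that it has made of its change in Wiberg bond order between the path's two ends; energies are electronic, at B3LYP-D3(BJ)/def2-SVP, in the gas phase, counted from the minimum at the reactant end of the path. The step has a barrier of 44.7 kcal/mol and a reaction energy of -17.4 kcal/mol. At the saddle point C5-N7 measures 1.92 Å (bond order 0.46) and C5-O1 measures 1.81 Å (bond order 0.49). At the saddle point the two forming and breaking bonds have come 47% of their way on the mean; its class, 111 steps computed alike, has a median of 46%, with eight of ten from 45% to 47%: this step lies at the upper edge of that span, within a point of its end. These steps split at their median reaction energy, -18.7 kcal/mol: the more downhill half has its saddle points at a median of 46%, the other half at 46%: within a point of each other: in this class the two halves do not part; this step is of the less downhill half. Three classes, computed alike and ordered by their median reaction energies, each with that median and, behind it, the median of how far the bonds have come at its saddle points: a gas-phase insertion of a singlet carbene into the O-H bond of a single alcohol molecule, 31 steps: -60.7 kcal/mol, 59%; this step's class, 111 steps: -18.7 kcal/mol, 46%; a 1,5-shift of an acyl group between the two oxygens of an enol ester of a 1,3-dicarbonyl compound, 175 steps: +0.3 kcal/mol, 50%. A next step of this step's class has one point to allow for around the class's median: eight of ten or more of its steps keep within that.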